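Start with the groups on the reacting atoms in `CO[C:6]1=[CH:1][CH:8]=[CH:7]CC1.C[C:2]#[C:3]C=O>>CO[C@@:6]12CC[C@@H:7]([CH:8]=[CH:1]1)[C:3](C=O)=[C:2]2C`. The ring molecule has six carbons in its ring, and C6, C1, C8 and C7 make up its run of two double bonds. C6 carries the methoxy group, while C7 at the other end of that run carries only a hydrogen. The partner is a short chain with a triple bond between C2 and C3. C2 carries a methyl group and C3 carries the aldehyde group. Reading the two sides of the arrow, C6-C2 and C7-C3 are the new bonds, so C6 ends up tied to the methyl-bearing carbon and C7 to the aldehyde-bearing carbon. C6-C1 and C8-C7 each drop to a single bond, C1-C8 rises to a double bond, and C2-C3 drops to a double bond. The old ring stays, now spanned by a two-carbon bridge made of C2 and C3, with C6 and C7 as the two bridgeheads.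

The step drawn here, read from left to right, is a Diels-Alder reaction with an alkyne as the dienophile.

Turning an acyl group about its bond to the alkyne carbon can give more than one saddle point, and only one of them is given here, so its barrier is not shown to be the lowest; a check of eight reactions of amide, aldehyde, trifluoromethyl ketone and diester alkynes (b3lyp-d3bj with def2-svp, up to five starts each) found two to four, the two lowest about the same in height on six, close on two.

From these structures the forecaster reasoned that the ring would spare any cost of bringing the diene into shape. It expected the methoxy group as donor and the aldehyde group as acceptor to speed the step. The forecaster argued that joining C7 to C3 was the less natural pairing, and it expected the barrier to go up for that reason. The forecaster expected a strongly exothermic reaction from trading pi bonds for sigma bonds, and it assumed that the bicyclic product would pay only a small price for its shape.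

The optimised saddle point has the reacting atoms in a ring of six atoms: C6, C1, C8, C7, C3 and C2. Turning to energies, what follows is electronic energy at ωB97M-V/def2-TZVP on geometries from B3LYP-D3(BJ)/def2-SVP in the gas phase, with each barrier counted from the separated molecules, wherever nothing else is named. The calculation gives a barrier of 20.9 kcal/mol in electronic energy above the separated molecules at ωB97M-V/def2-TZVP//B3LYP-D3(BJ)/def2-SVP in the gas phase. The blind forecast of 21.0 kcal/mol for the barrier in electronic energy above the separated molecules at ωB97M-V/def2-TZVP//B3LYP-D3(BJ)/def2-SVP in the gas phase lies 0.1 kcal/mol over the calculated value and counts as a hit.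

The count can also start from the two partners already lying together. From that complex, the same saddle point stands at a barrier of 26.1 kcal/mol in electronic energy above the complex of the two partners at ωB97M-V/def2-TZVP//B3LYP-D3(BJ)/def2-SVP in the gas phase. Counted from the complex of the two partners the barrier in electronic energy at B3LYP-D3(BJ)/def2-SVP in the gas phase is 7.7 kcal/mol higher than counted from the separated molecules. The depth of the complex is no sharp number here: in a double-zeta basis close partners borrow each other's basis functions, and that lowers both the complex and the transition state by a few kcal/mol against the separated molecules.

Now keep the structures and change the method. The barrier in electronic energy above the separated molecules in the gas phase, always with the saddle point and the minima on both sides as optimised at B3LYP-D3(BJ)/def2-SVP, comes to 14.3 kcal/mol at B3LYP-D3(BJ)/def2-SVP, 18.2 kcal/mol at B3LYP-D3(BJ)/def2-TZVP, 17.3 kcal/mol at M06-2X/6-31G(d), 12.6 kcal/mol at PBE0-D3(BJ)/def2-SVP and 20.9 kcal/mol at ωB97M-V/def2-TZVP. Taking the shifts one by one, with B3LYP-D3(BJ)/def2-SVP as the reference, B3LYP-D3(BJ)/def2-TZVP//B3LYP-D3(BJ)/def2-SVP gives a barrier, counted from the separated molecules, that is 3.9 kcal/mol higher, in electronic energy in the gas phase. Next, with B3LYP-D3(BJ)/def2-SVP as the reference, M06-2X/6-31G(d)//B3LYP-D3(BJ)/def2-SVP gives a barrier, counted from the separated molecules, that is 3.0 kcal/mol higher, in electronic energy in the gas phase. The third comparison is this: with B3LYP-D3(BJ)/def2-SVP as the reference, PBE0-D3(BJ)/def2-SVP//B3LYP-D3(BJ)/def2-SVP gives a barrier, counted from the separated molecules, that is 1.7 kcal/mol lower, in electronic energy in the gas phase.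

Last comes the surrounding medium. Going from the gas phase to a conductor-like polarizable continuum model of acetonitrile at B3LYP-D3(BJ)/def2-SVP, in electronic energy, raises the barrier, counted from the separated molecules, by 1.2 kcal/mol. Next, going from the gas phase to the SMD (solvation model based on density) continuum model of acetonitrile at B3LYP-D3(BJ)/def2-SVP, in electronic energy, raises the barrier, counted from the separated molecules, by 2.2 kcal/mol. For toluene, going from the gas phase to a conductor-like polarizable continuum model of toluene at B3LYP-D3(BJ)/def2-SVP, in electronic energy, moves the barrier, counted from the separated molecules, by 0.7 kcal/mol: the two values count as about the same. Finally, going from the gas phase to the SMD (solvation model based on density) continuum model of toluene at B3LYP-D3(BJ)/def2-SVP, in electronic energy, raises the barrier, counted from the separated molecules, by 2.2 kcal/mol.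

That leaves where the step leads. The path shows a reaction energy of -40.2 kcal/mol in electronic energy between the minima at the two ends of the path at B3LYP-D3(BJ)/def2-SVP in the gas phase. The step ends with a reaction energy of -43.2 kcal/mol in electronic energy between the minima at the two ends of the path at ωB97M-V/def2-TZVP//B3LYP-D3(BJ)/def2-SVP in the gas phase. The balance comes to a reaction energy of -49.1 kcal/mol in electronic energy between the separate, relaxed molecules of the two sides at ωB97M-V/def2-TZVP//B3LYP-D3(BJ)/def2-SVP in the gas phase. The blind forecast of -38.0 kcal/mol for the reaction energy in electronic energy between the separate, relaxed molecules of the two sides at ωB97M-V/def2-TZVP//B3LYP-D3(BJ)/def2-SVP in the gas phase lies 11.1 kcal/mol over the calculated value.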